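The forecaster saw the structures, the bonds that change, the level, the medium and the question asked; it saw no number from the calculation. The reaction as drawn is `[C@H]1([C@H](O[C@H]([C@@H]1O)c1c2c(cnc[n:5]2)[nH]n1)CO)O.[CH3:3][Cl:8]>>c12[nH]nc(c2[n+:5](cnc1)[CH3:3])[C@@H]1O[C@@H]([C@H]([C@H]1O)O)CO.[Cl-:8]`. The change drawn is a halide displacement at carbon by the ring nitrogen of a pyridine-type heteroarene. The substrate joins a five-membered ring holding two nitrogens to a six-membered ring holding two more, and a sugar ring is attached to the five-membered ring. In the reactants C3 is bonded to Cl8, and N5 is a neutral ring nitrogen. In the products N5 bears C3 and a formal positive charge, and Cl8 is a chloride anion. So N5-C3 forms and C3-Cl8 breaks.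

The forecaster pictured a backside attack on the methyl carbon by the in-plane lone pair of N5. The forecaster reasoned that two neutral partners would pay dearly for producing a cation and a chloride anion. It reasoned that the second ring nitrogen would make N5 a weaker nucleophile than a simple pyridine nitrogen. It thought the fused ring with the nitrogen-hydrogen group would give back a little electron density. It reasoned that a small methyl group would keep any penalty from the nearby sugar minor. The forecaster argued that a hydroxyl group of the sugar could turn toward the departing chloride and lower the barrier. It assumed that the bound partners would lose little further entropy. It expected C3-Cl8 to be stretched well beyond its normal length at the saddle point. It expected N5-C3 to remain clearly longer there than the final bond.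

The source of both energies and geometries is the neural network potential OrbMol v2. Values are gas-phase free energy (298 K and 1 atm, Grimme's treatment of low modes), counted from the complex of the two partners, unless said otherwise. The computation gives a 35.5 kcal/mol barrier, and the blind forecast of 30.0 kcal/mol for the barrier came out 5.5 kcal/mol too low. GFN2-xTB gave charges and Wiberg bond orders. For the two changing bonds the calculation reports N5-C3 with a bond order of 0.41 at the transition state and C3-Cl8 with a bond order of 0.49. Lengths offer a second measure, and the optimised structures have N5-C3 of length 1.48 Å at the product end of the path. Beside that stands N5-C3 measuring 1.93 Å at the saddle. The forecast of 1.97 Å for N5-C3 proved 0.04 Å too long. The breaking bond appears with C3-Cl8 at 1.80 Å at the path's reactant end. Next comes C3-Cl8 measuring 2.35 Å in the transition structure, and the guess of 2.35 Å for C3-Cl8 came out right to the printed digit. A single starting conformer underlies the barrier. The potential approximates ωB97M-V with def2-TZVPD.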